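`C[C:8](=[CH:3]/N)/[C:6](N)=[C:9](/C)O`

Which bonds have to be made and broken among C3, C6, C8 and C9 in `C[C:8](=[CH:3]/N)/[C:6](N)=[C:9](/C)O>>C[C:8]1=[C:6](N)[C:9](C)(O)[CH:3]1N`?

What changes in this step is this: a carbon-carbon bond forms, a carbon-carbon single bond becomes a double bond and two carbon-carbon double bonds become single bonds; the class of this step holds steps that start from one molecule, taken from a public data set and computed anew, that share one pattern of such changes with it. For the class it counts which bonds change and which of them share an atom, nothing else in the molecule; no member has more than 10 non-hydrogen atoms.

What is the reactant? It is one open-chain molecule, a diene whose four chain carbons run C3, C8, C6, C9. C3 is double-bonded to C8, C8 is singly bonded to C6, and C6 is double-bonded to C9.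

What sits on these carbons? C3 bears an amino group and one hydrogen. C8 bears a methyl group. C6 bears an amino group. C9 bears a methyl group and a hydroxyl group.

Which bond is new, and what becomes of the others? The two chain ends join: C9-C3 forms. No bond breaks. C6-C9 drops to a single bond, C8-C3 drops to a single bond, and C6-C8 rises to a double bond.

What does the product hold that the reactant lacks? It is the cyclobutene `C[C:8]1=[C:6](N)[C:9](C)(O)[CH:3]1N`, a ring of four carbons with its double bond between C8 and C6. C9 and C3 are now saturated ring carbons, C9 with its methyl and hydroxyl groups, C3 with its amino group and hydrogen, and the ring double bond carries the methyl group on C8 and the amino group on C6.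

The geometries come from B3LYP-D3(BJ)/def2-SVP; the barriers, electronic energies in the gas phase, count from the minimum at the reactant end of the path.

59.9 kcal/mol at M06-2X/def2-TZVP, 58.4 kcal/mol at ωB97M-V/def2-TZVP: this step's barrier moves by -1.5 kcal/mol between the two. For that change the class's median is -1.5 kcal/mol over 388 steps computed alike; eight of ten lie between -1.9 kcal/mol and -1.1 kcal/mol; this step lies inside that span. The barrier at M06-2X/def2-TZVP with the class's median added came within 0.4 kcal/mol of the barrier at ωB97M-V/def2-TZVP in eight of ten or more of these steps: allow for as much on a next step of the class. If nothing is added, this step's barrier at M06-2X/def2-TZVP is 1.5 kcal/mol off the one at ωB97M-V/def2-TZVP; the class's median added gives a sum of 58.4 kcal/mol, 0.0 kcal/mol away: within the allowance. The 388 steps counted include this step.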